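Start with the drawing. The reactant `N[C:3]1=[N:8][CH2:9][CH2:7]1` is a four-membered ring made of C3, N8, C9 and C7. C3 carries an amino group outside the ring and is drawn with a double bond to N8. C9 and C7 are plain methylene groups, C9 attached to the ring nitrogen and C7 attached to C3. The products are ethylene, `[CH2:9]=[CH2:7]`, and cyanamide, `N[C:3]#[N:8]`. To get there the ring has to come apart at two places. C7-C3 breaks. C9-N8 breaks. The two methylene carbons stay joined, and C9-C7 rises to a double bond. What remains of the ring on the other side keeps the amino group and ends up as a cyano group, with C3-N8 rising to a triple bond. All four ring atoms take part, and the reacting atoms form a ring of four at the transition state.

What would one expect from the drawing alone? The forecaster reasoned that the amino group on C3 could feed into a centre left short of electrons. It expected the carbon-carbon bond to C3 to stretch before the carbon-nitrogen bond at C9, with both nitrogens thought to steady C3 meanwhile. The forecaster pictured a single saddle point, but it expected the path to run in two stages, the carbon-carbon bond opening and the carbon-nitrogen bond following on the way down. The forecaster argued that the ring should release energy on falling into two stable small molecules, so the transition state should come early. For the height, the forecaster thought that breaking a carbon-carbon bond would be costly, and it expected the ring opening and the amino group to take something off the price.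

Now the computed path, walked from the ring toward the fragments. Two conventions are needed beforehand: energies are given in electronic energy at B3LYP-D3(BJ)/def2-SVP in the gas phase, unless something else is named, and a barrier is counted from the minimum at the reactant end of the path. Also, by bond order is meant the Wiberg bond order in the IAO basis, by charge the IAO charge.

The thing to watch on the way up is the pair of ring bonds that must go, side by side. In the calculation, at 26% of the stretch of the path in which the bonds change the electronic energy at B3LYP-D3(BJ)/def2-SVP in the gas phase is 58.3 kcal/mol above the minimum at the reactant end of the path, with C7-C3 at 1.52 Å (bond order 0.92), C9-N8 at 1.89 Å (0.66). Regarding the sequence of the two cleavages, the blind forecast that C7-C3 would change before C9-N8 along the path does not hold: along the path C9-N8 changes before C7-C3.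

Next, where does the top of the hill sit? The transition state lies at 61% of the stretch of the path in which the bonds change. The blind forecast that the transition state would be early does not hold: judged by how far the bond changes have come, the transition state is late.

Past the summit, the same two bonds are again the ones to look at, now on the product side. The optimised path shows that at 74% of the stretch of the path in which the bonds change the electronic energy at B3LYP-D3(BJ)/def2-SVP in the gas phase is 70.6 kcal/mol above the minimum at the reactant end of the path, with C7-C3 at 1.91 Å (bond order 0.30), C9-N8 at 2.40 Å (0.13). As to the form of the path, the blind forecast that the path would run in two stages does not hold: the path has a single stage.

That leaves the height of the hill itself. The path tops out with a barrier in electronic energy above the minimum at the reactant end of the path at B3LYP-D3(BJ)/def2-SVP in the gas phase that comes to 75.8 kcal/mol. A second energy on the same geometries yields a barrier in electronic energy above the minimum at the reactant end of the path at ωB97M-V/def2-TZVP//B3LYP-D3(BJ)/def2-SVP in the gas phase that comes to 74.3 kcal/mol. On that height, the blind forecast of 40.0 kcal/mol for the barrier in electronic energy above the minimum at the reactant end of the path at B3LYP-D3(BJ)/def2-SVP in the gas phase lies 35.8 kcal/mol under the calculated value.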